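`C[C:5](=O)[C:7](C)(C)N=[C:9]=[O:4]`

The reactant is one open-chain molecule in which a single carbon, C7, bears both reacting groups: `C[C:5](=O)[C:7](C)(C)N=[C:9]=[O:4]>>C[C:5](=O)[O:4][C:9]1=N[C:7]1(C)C`. A carbon-carbon bond forms, a carbon-oxygen bond forms, a carbon-carbon bond breaks and a carbon-oxygen double bond becomes a single bond: this step and the other members of its class, steps that start from one molecule, taken from two public data sets and computed anew, share this pattern of bonds. Membership goes by the changing bonds and by which of them share an atom, not by what else the molecule bears; the largest member has 10 non-hydrogen atoms. C7 carries two methyl groups and bears no hydrogen. Its third neighbour is C5, the carbonyl carbon of an acetyl group, whose other substituent is a methyl group. Its fourth neighbour is the nitrogen of an isocyanate group, in which C9 stands doubly bonded to that nitrogen and to O4. The chain between C5 and C9 runs through C7 and the nitrogen. In the step, C7-C5 breaks. C5-O4 forms, and the acetyl group stands on O4. In the same step C7-C9 forms, and C9-O4 drops to a single bond. At the saddle point the reacting atoms C5, C7, C9 and O4 form a ring of four atoms. The product holds a new three-membered ring of C7, the nitrogen and C9, with the double bond between that nitrogen and C9 inside the ring. In it C7 bears the two methyl groups, and C9 bears O4, the single-bonded oxygen of an acetate ester. In this class one molecule passes through the saddle point; its barriers here are measured from the minimum at the reactant end of the path, at B3LYP-D3(BJ)/def2-SVP, gas phase, on that level's own geometries and harmonic frequencies. No vibration is ever at rest; what all of them keep at absolute zero is the zero-point energy, and its change enters the barrier. This step's barrier is 80.0 kcal/mol in electronic energy and 78.1 kcal/mol with zero-point energy: a correction of -1.9 kcal/mol. In the 118 steps counted for this class the median correction is -2.3 kcal/mol, four in five from -3.8 kcal/mol to -1.5 kcal/mol; this step's correction lies inside that range. For a further step of the class: its electronic barrier less 2.3 kcal/mol, margin 1.5 kcal/mol: enough in at least four of five counted steps. Checked on this step itself: 77.7 kcal/mol from the rule, 78.1 kcal/mol from the calculation, a distance of 0.4 kcal/mol, inside the margin.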